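`C=C[N:6]=[N+:1]=[N-:4].CN(C)C(=O)[CH:9]=[C:8](C)C`

Notes to self on the azide step. The ring to keep in view has five atoms: N6, N1 and N4 from the nitrogen chain, C8 and C9 from the carbon-carbon double bond. The reaction as drawn: `C=C[N:6]=[N+:1]=[N-:4].CN(C)C(=O)[CH:9]=[C:8](C)C>>C=C[N:6]1[N:1]=[N:4][C:8](C)(C)[C@H:9]1C(=O)N(C)C`. The step drawn here, read from left to right, is a 1,3-dipolar cycloaddition of an azide to an alkene.

By bond order is meant the Wiberg bond order in the IAO basis, by charge the IAO charge.

Reading the drawing, atom by atom. N6 carries the vinyl group, N1 has the formal plus charge and N4 the formal minus charge. In the other molecule, C9 carries one hydrogen and the dimethylamide group, and C8 carries two methyl groups. Two bonds form: N6-C9 forms and N4-C8 forms. Each carbon of the double bond thus ends up joined to one end of the nitrogen chain, and the ring closes. In the product the ring reads N6, N1, N4, C8, C9 and back to N6. N6-N1 drops to a single bond, and C9-C8 drops to a single bond. N1-N4 is drawn double on both sides. Both formal charges are gone in the product, C9 is drawn there as a stereocentre, and the vinyl group and the dimethylamide group are drawn alike on both sides.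

Now the path, from the reactant end. The convention for every energy below: what follows is electronic energy at B3LYP-D3(BJ)/def2-SVP in the gas phase, with each barrier counted from the complex of the two partners, wherever nothing else is named. N6-C9 and N4-C8 are the two bonds to look at: 3% of the way along the stretch of the path in which the bonds change, the electronic energy at B3LYP-D3(BJ)/def2-SVP in the gas phase lies 13.3 kcal/mol above the complex of the two partners; N6-C9 measures 2.53 Å (bond order 0.05), N4-C8 measures 2.51 Å (0.06).

Where does the transition state lie? The transition state lies at 44% of the stretch of the path in which the bonds change. How far have the bond changes come there? Judged by how far the bond changes have come at the transition state, 38% on average (under 40% early, over 60% late), the transition state is early; the per cent of the stretch says where it lies on the way, which is another measure. And how high is the barrier? The calculation puts the step at a barrier of 23.3 kcal/mol at B3LYP-D3(BJ)/def2-SVP in the gas phase, in electronic energy, above the complex of the two partners. Right beside it stands a barrier of 27.4 kcal/mol at ωB97M-V/def2-TZVP//B3LYP-D3(BJ)/def2-SVP in the gas phase, in electronic energy, above the complex of the two partners. Along the path the bonds change in one stage. At the transition state the carbonyl group on C9 is s-cis: its oxygen is on the same side of its bond to C9 as the double bond C9-C8.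

Back to N6-C9 and N4-C8 for the last look: 98% of the way along the stretch of the path in which the bonds change, the electronic energy at B3LYP-D3(BJ)/def2-SVP in the gas phase lies 4.1 kcal/mol below the complex of the two partners; N6-C9 measures 1.60 Å (bond order 0.88), N4-C8 measures 1.52 Å (0.93).

The path goes on beyond the point at 98% of that stretch: the energy there is still 13.0 kcal/mol above the minimum at the product end of the path. The step has a reaction energy of -17.1 kcal/mol at B3LYP-D3(BJ)/def2-SVP in the gas phase, in electronic energy, between the minima at the two ends of the path.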